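A four-membered ring with a hydroxyl group on it, and the forecaster thought of a ring opening in which everything happens at once. Let me lay out what is drawn before I go on.

The reactant is `CC1(N)N[CH:4](C)[CH:8]1[OH:2]`. The ring holds four atoms: the nitrogen, C4, C8 and the quaternary carbon that bears a methyl group and an amino group. C4 carries a methyl group. C8 carries the hydroxyl group, O2 with H2. The product is `CC(N)(N[CH2:4]C)[CH:8]=[O:2]`, an open chain with an aldehyde at C8 and an ethyl group on the nitrogen.

What has to change? C4-C8 breaks. O2-H2 breaks. C4-H2 forms. C8-O2 rises to a double bond. The reacting atoms are H2, O2, C8 and C4, and at the transition state they make a ring of four atoms.

Now the forecaster's line of thought. The forecaster reasoned that the hydrogen would have to cross a short and awkwardly angled span. It reasoned that such a transfer should be costly, since the hydrogen could not be shared in a straight line between O2 and C4. The forecaster argued that opening the small ring should take some of the cost away. It thought that the nitrogen next to C4 would moderate whatever character builds up on that carbon, and that the oxygen lone pairs would help C8 toward a carbonyl. The forecaster concluded that the geometric penalty would still dominate, so the barrier was expected to be high. For the geometry, the forecaster pictured the ring bond as stretched and the new bond to hydrogen as partly made. It judged that breaking and making would be comparably advanced, so the saddle point should lie in the middle of the path.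

That is the forecast. I turn to the calculation, geometry before energy.

I start with the ring bond. The calculation gives a C4-C8 distance of 1.55 Å at the reactant end of the path, and then a C4-C8 distance of 1.90 Å at the transition state. Next the hydrogen. It starts from an O2-H2 distance of 0.97 Å at the reactant end of the path. At the saddle point the calculation gives an O2-H2 distance of 1.34 Å at the transition state and a C4-H2 distance of 1.45 Å. The bond it is heading for ends at a C4-H2 distance of 1.10 Å at the product end of the path.

How far has each bond gone? A convention comes in here: bond orders are Wiberg bond orders in the IAO basis and charges are IAO charges, at B3LYP-D3(BJ)/def2-SVP. By that measure, O2-H2 has made 72% of its change in bond order at the transition state, and C4-C8 has made 50% of its change in bond order. For the new bond, C4-H2 has made 24% of its change in bond order. By this measure breaking runs ahead of making, whereas the forecaster had expected the two to be comparably advanced. On average, the three forming and breaking bonds have made 48% of their change in bond order on average. The calculation also gives a synchronicity of 0.75 at the transition state. As for the shape of the path, along the path the bonds change in one stage.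

Where does the charge go? On the hydrogen the calculation gives 0.32 e on H2 at the reactant end of the path and 0.39 e on H2 at the transition state. On the carbon that receives it I find -0.01 e on C4 at the reactant end of the path and -0.12 e on C4 at the transition state.

Now the energy. I need a convention for it: energies are given in electronic energy at ωB97M-V/def2-TZVP//B3LYP-D3(BJ)/def2-SVP in the gas phase, unless something else is named, and a barrier is counted from the minimum at the reactant end of the path. The calculation gives a barrier of 77.9 kcal/mol in electronic energy above the minimum at the reactant end of the path at ωB97M-V/def2-TZVP//B3LYP-D3(BJ)/def2-SVP in the gas phase. For the whole step it gives a reaction energy of -2.9 kcal/mol in electronic energy between the minima at the two ends of the path at ωB97M-V/def2-TZVP//B3LYP-D3(BJ)/def2-SVP in the gas phase.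

I go through the verdicts one at a time. On the height of the barrier: the blind forecast of 52.0 kcal/mol for the barrier in electronic energy above the minimum at the reactant end of the path at ωB97M-V/def2-TZVP//B3LYP-D3(BJ)/def2-SVP in the gas phase came out 25.9 kcal/mol too low. On the place of the saddle point along the path: the blind forecast that the transition state would be central holds: the saddle point is central. On the new bond to hydrogen: the blind forecast of 1.45 Å for C4-H2 at the transition state came out exactly right, which counts as a hit. On the ring bond: the forecast of 2.05 Å for C4-C8 came out 0.15 Å too long, which counts as a hit.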